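Bonds to make and break in `Clc1ccccc1S[C:4]([O:5][CH2:3][CH:1]=[CH2:6])=[S:2]>>Clc1ccccc1S[C:4](=[O:5])[S:2][CH2:6][CH:1]=[CH2:3]`: S2-C6 forms and O5-C3 breaks. As drawn, from left to right, this step is a concerted [3,3] rearrangement of an O-allylic thiono compound to the S-allylic thiolo compound. The reactant is built around C4, a carbon with three partners: S2 on a double bond, O5 on a single bond, and a second sulfur that carries a benzene ring. That ring bears a chlorine on the carbon neighbouring the sulfur-bearing one, an ortho relation. O5 carries the allyl chain, in which C3 is a methylene bonded to O5, C1 is the methine, and C6 is the terminal methylene, double-bonded to C1. The reacting atoms run S2, C4, O5, C3, C1, C6, with S2 and C6 as the two ends of that chain. At the saddle point these six atoms form a ring, in the chair shape. In the product, C4-O5 rises to a double bond and S2-C4 drops to a single bond, while C3-C1 rises to a double bond and C1-C6 drops to a single bond. S2 now bears the allyl chain through C6, and C3 is the terminal methylene. On geometries from B3LYP-D3(BJ)/def2-SVP throughout: electronic energies in the gas phase, with barriers from the reactant at its lowest located minimum. From B3LYP-D3(BJ)/def2-SVP to B3LYP-D3(BJ)/def2-TZVP this step's barrier goes from 24.5 kcal/mol to 23.5 kcal/mol: by -1.0 kcal/mol. In its class, 201 steps computed alike, the same change comes to -1.4 kcal/mol in the median and to between -2.1 kcal/mol and -0.8 kcal/mol in eight of ten: this step lies inside that span. For a next step computed alike expect the barrier at B3LYP-D3(BJ)/def2-TZVP within 0.7 kcal/mol of its barrier at B3LYP-D3(BJ)/def2-SVP plus the class's median: it held in eight of ten or more of these steps. Left as it stands, this step's 24.5 kcal/mol at B3LYP-D3(BJ)/def2-SVP lies 1.0 kcal/mol from its barrier at B3LYP-D3(BJ)/def2-TZVP; the class's median added gives a sum of 23.1 kcal/mol, 0.4 kcal/mol away: within the allowance. This step is not among the 201 steps counted.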